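In `O=C1CC[N+:2](=[CH2:5])[N-:6]1` a five-membered ring holds the neighbouring nitrogens N2 and N6: N6 carries the formal negative charge and is bonded to the ring carbonyl carbon, and N2 carries the formal positive charge and a methylene group, C5, joined to it by a double bond outside the ring. In `C1CC([CH:9]=[CH2:3])C1` the alkene carbon C9 bears a hydrogen and a cyclobutyl group, and C3 is an unsubstituted methylene end. The whole step as drawn is `O=C1CC[N+:2](=[CH2:5])[N-:6]1.C1CC([CH:9]=[CH2:3])C1>>O=C1CC[N:2]2[CH2:5][C@@H:9](C3CCC3)[CH2:3][N:6]12`. The step drawn here, read from left to right, is a 1,3-dipolar cycloaddition of an azomethine imine to an alkene. Two bonds form: C5-C9 links the methylene carbon on N2 to the alkene carbon that bears the cyclobutyl group, and N6-C3 links the negatively charged nitrogen to the methylene end of the alkene. C5-N2 drops to a single bond, and C9-C3 drops to a single bond. The new five-membered ring of `O=C1CC[N:2]2[CH2:5][C@@H:9](C3CCC3)[CH2:3][N:6]12` contains N2, C5, C9, C3 and N6, and it is fused to the starting ring through the bond between the two nitrogens. C9 is a stereocentre in this product, and the transition state has the endo shape. One level serves throughout, B3LYP-D3(BJ)/def2-SVP, and the energies are electronic; as its zero a barrier has the separated molecules; the geometries are those optimised in the gas phase, and a solvent model enters by single-point energies on them. This step has a barrier of 6.1 kcal/mol in the gas phase and one of 10.4 kcal/mol in a conductor-like polarizable continuum model of acetonitrile: a change of +4.3 kcal/mol. In the class as counted, 221 steps, the same change of medium shifts the barrier by +3.0 kcal/mol in the median, and by +1.4 kcal/mol to +5.1 kcal/mol in eight of ten; this step belongs to those counted and lies within that span. Where a further step of this class comes in, add 3.0 kcal/mol to the value in the gas phase, and the result estimates that step's barrier in the conductor-like model of acetonitrile; that estimate has a margin of 2.1 kcal/mol, the farthest that the span runs from its median; the margin is on the shift alone, not on how true the continuum model is; at 2.1 kcal/mol the margin is over half of the median's 3.0 kcal/mol: the rule says which way the barrier shifts rather than how far. On the present step 6.1 kcal/mol plus 3.0 kcal/mol comes out at 9.1 kcal/mol, beside 10.4 kcal/mol computed in the conductor-like model of acetonitrile, and that leaves 1.3 kcal/mol, inside the margin; with nothing added the gap would be 4.3 kcal/mol.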